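Start with what the drawings show. The diazo compound `C=C[C:9](C(=O)OC)=[N+:8]=[N-:7]` has C9 at the carbon end of its chain of three atoms, and C9 carries two groups, a vinyl group and the methyl ester. Next along the chain stands N8, with a formal plus charge, and at the outer end stands N7, with a formal minus charge. The other partner, `N#CC[C:3]#[CH:1]`, is a terminal alkyne. C1 carries a hydrogen. C3 carries a methylene group, and that methylene carries the cyano group. The ends of the diazo chain, C9 and N7, have to reach the two alkyne carbons, and a five-membered ring closes.

The alkyne can meet the diazo compound two ways round. On the path called substituted carbon at carbon, `C=C[C:9](C(=O)OC)=[N+:8]=[N-:7].N#CC[C:3]#[CH:1]>>C=C[C@@:9]1(C(=O)OC)[N:8]=[N:7][CH:1]=[C:3]1CC#N`, C9-C3 forms and N7-C1 forms. The product `C=C[C@@:9]1(C(=O)OC)[N:8]=[N:7][CH:1]=[C:3]1CC#N` has the carbon with the cyanomethyl arm bonded straight to C9, and the hydrogen-bearing carbon bonded to N7. On the path called substituted carbon at nitrogen, `C=C[C:9](C(=O)OC)=[N+:8]=[N-:7].N#CC[C:3]#[CH:1]>>C=C[C@:9]1(C(=O)OC)[N:8]=[N:7][C:3](CC#N)=[CH:1]1`, C9-C1 forms and N7-C3 forms. Its product `C=C[C@@:9]1(C(=O)OC)[CH:1]=[C:3](CC#N)[N:7]=[N:8]1` has those two alkyne carbons swapped, with the arm-bearing carbon bonded to N7. In both paths C1-C3 drops from a triple to a double bond, C9-N8 drops to a single bond, and C9 ends up as a ring carbon with four single bonds, still holding its vinyl and ester groups.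

Three questions stand open. How far has each new bond come at each transition state? How high is each barrier? And where do the two transition states differ?

In both transition states the reacting atoms form a ring of five atoms, and the shape is s-trans: the oxygen of the carbonyl group on C9 lies on the side of its bond to C9 away from the double bond C9-N8. Now the new bonds. Bond orders are Wiberg bond orders in the IAO basis and charges are IAO charges, at B3LYP-D3(BJ)/def2-SVP. C9-C3 has covered 27% of the way to its product bond order at the transition state of the substituted carbon at carbon path, and N7-C1 has covered 32% of the way to its product bond order. Put side by side, N7-C1 and C9-C3 are about equally far along at the transition state of the substituted carbon at carbon path. The other orientation has a pair of its own: C9-C1 has covered 30% of the way to its product bond order at the transition state of the substituted carbon at nitrogen path, and N7-C3 has covered 28% of the way to its product bond order. As for where these saddle points lie, the transition state is early in both paths.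

Now the height of the two passes. Here the level is ωB97M-V/def2-TZVP//B3LYP-D3(BJ)/def2-SVP in the gas phase, energies are told in electronic energy and a barrier is measured from the separated molecules, save where something else is named. Set next to each other, the barrier in electronic energy above the separated molecules at ωB97M-V/def2-TZVP//B3LYP-D3(BJ)/def2-SVP in the gas phase on the substituted carbon at nitrogen path, 18.3 kcal/mol, and that on the substituted carbon at carbon path, 19.1 kcal/mol, are about the same. The barrier in electronic energy above the separated molecules at ωB97M-V/def2-TZVP//B3LYP-D3(BJ)/def2-SVP in the gas phase of the substituted carbon at carbon path and that of the substituted carbon at nitrogen path lie 0.8 kcal/mol apart, which counts as about the same. On the choice between the two orientations, the substituted carbon at nitrogen path and the substituted carbon at carbon path lie too close to name a winner.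

The two ring products are isomers, and the calculation compares them too: the reaction energy in electronic energy between the separate, relaxed molecules of the two sides at ωB97M-V/def2-TZVP//B3LYP-D3(BJ)/def2-SVP in the gas phase on the substituted carbon at nitrogen path, -46.0 kcal/mol, is lower than that on the substituted carbon at carbon path, -44.7 kcal/mol.

What about charge at the two transition states? At the carbon end of the diazo chain, the charge on C9 at the transition state of the substituted carbon at nitrogen path, -0.01 e, and that at the transition state of the substituted carbon at carbon path, -0.02 e, are about the same. At the nitrogen end, the charge on N7 at the transition state of the substituted carbon at nitrogen path, -0.07 e, is more negative than that at the transition state of the substituted carbon at carbon path, -0.04 e. The substituted carbon at nitrogen path has its alkyne carbons as C1 with a charge of -0.21 e at the transition state of the substituted carbon at nitrogen path and C3 with a charge of -0.05 e. The substituted carbon at carbon path has C3 with a charge of -0.05 e at the transition state of the substituted carbon at carbon path and C1 with a charge of -0.21 e.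

For the method behind the geometries, the barrier in electronic energy above the separated molecules at B3LYP-D3(BJ)/def2-SVP in the gas phase on the substituted carbon at nitrogen path, 14.4 kcal/mol, and that on the substituted carbon at carbon path, 13.8 kcal/mol, are about the same.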